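`Fc1ccc([N:9]=[N+:1]=[N-:7])cc1.CCCC[C:4]#[CH:3]`

The aryl azide carries a phenyl ring with a fluorine para to the nitrogen chain. That ring sits directly on N9, the nitrogen at the inner end of the chain; next along is N1, drawn with the formal positive charge, and then the terminal N7, drawn with the formal negative charge and bonded to nothing else. The alkyne is a terminal one: C3 carries a single hydrogen, and C4, its neighbour across the triple bond, carries an unbranched butyl chain. One alkyne carbon thus bears a hydrogen and the other an alkyl group, and the two azide ends differ as well, one bearing the aryl ring and the other bearing nothing. The reaction as drawn is `Fc1ccc([N:9]=[N+:1]=[N-:7])cc1.CCCC[C:4]#[CH:3]>>CCCC[c:4]1[n:9](-c2ccc(F)cc2)[n:1][n:7][cH:3]1`. The step drawn here, read from left to right, is a 1,3-dipolar cycloaddition of an azide to an alkyne. Two bonds form, N9-C4 and N7-C3. Each joins an end of the azide to an end of the alkyne, so the butyl-bearing carbon is bonded to the aryl-bearing nitrogen in the product, and the carbon with the hydrogen to the bare terminal nitrogen. The product holds a five-membered ring of three adjacent nitrogens and two adjacent carbons, with the aryl ring and the butyl chain on neighbouring ring atoms. C4-C3 is drawn as a triple bond in the alkyne and as a bond of that ring in the product; N9-N1 and N1-N7 likewise belong to the azide on the left and to the ring on the right.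

Energies and bond orders along the path need a common footing. Unless something else is named, barriers are counted from the complex of the two partners and given in electronic energy, in the gas phase, at B3LYP-D3(BJ)/def2-SVP. The bond orders are of Wiberg's kind, in the IAO basis. Two distances are the ones to watch: N9 to C4, and N7 to C3. At 1% of the stretch of the path in which the bonds change, the electronic energy at B3LYP-D3(BJ)/def2-SVP in the gas phase is 13.3 kcal/mol above the complex of the two partners, with N9-C4 at 2.52 Å (bond order 0.06), N7-C3 at 2.48 Å (0.07). Where on the path does the transition state lie? The transition state is reached at 29% of the stretch of the path in which the bonds change. How high is the barrier there? The climb comes out as a 20.1 kcal/mol barrier above the complex of the two partners, in electronic energy at B3LYP-D3(BJ)/def2-SVP in the gas phase, set beside a 24.7 kcal/mol barrier above the complex of the two partners, in electronic energy at ωB97M-V/def2-TZVP//B3LYP-D3(BJ)/def2-SVP in the gas phase. Is this transition state early or late? Early or late is judged here by the bond orders: on average the two forming bonds have come 22% of their way at the transition state (early under 40%, late over 60%), which makes it early; the place on the way, in per cent of the stretch, is a second measure. Along the path the bonds change in one stage. The two distances N9-C4 and N7-C3 are then read once more. At 97% of the stretch of the path in which the bonds change, the electronic energy at B3LYP-D3(BJ)/def2-SVP in the gas phase is 45.3 kcal/mol below the complex of the two partners, with N9-C4 at 1.49 Å (bond order 1.13), N7-C3 at 1.38 Å (1.28). The path goes on beyond the point at 97% of that stretch: the energy there is still 18.5 kcal/mol above the minimum at the product end of the path. The calculation gives a reaction energy that comes to -63.8 kcal/mol between the minima at the two ends of the path, in electronic energy at B3LYP-D3(BJ)/def2-SVP in the gas phase.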